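Right, structures first. I read everything off `COC[C:8]#[N+:5][S-:7].CC/[CH:2]=[N:6]/C>>CC[C@H:2]1[C:8](COC)=[N:5][S:7][N:6]1C`. A methoxymethyl group sits on C8, and C8 is drawn with a triple bond to N5. N5 carries the formal positive charge. S7 hangs on N5 as the terminal atom and carries the formal negative charge. In the other partner, C2 bears an ethyl group and one hydrogen. A double bond joins C2 to N6, and N6 bears a methyl group.

So each partner brings two reacting ends: C8 and S7 on one side, C2 and N6 on the other. Reading the right side, I pair them up: C8 with C2, S7 with N6. Two bonds form, C8-C2 and S7-N6. N5 stays between C8 and S7 in the drawing and takes part in no new bond. C8-N5 is drawn triple on the left and double on the right. C2-N6 drops to a single bond. The formal charges on N5 and S7 are gone on the right. Every substituent stays where it was: the methoxymethyl group on C8, the ethyl group on C2, the methyl group on N6. The product as drawn has a five-membered ring. Walking round that ring I pass C2, C8, N5, S7 and N6.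

The step drawn here, read from left to right, is a 1,3-dipolar cycloaddition of a nitrile sulfide to an imine. This way round is one of two ways in which these two partners could add; calculation alone does not settle which way such partners take in an experiment.

Before I follow the path, I fix my terms: energies are given in electronic energy at B3LYP-D3(BJ)/def2-SVP in the gas phase and a barrier is counted from the complex of the two partners, unless something else is named. For the bonds, bond orders are Wiberg bond orders in the IAO basis and charges are IAO charges.

Now I walk along the path. I watch two pairs of atoms, C8 with C2 and S7 with N6. Once 3% of the stretch of the path in which the bonds change lies behind, the electronic energy at B3LYP-D3(BJ)/def2-SVP in the gas phase has come to 7.6 kcal/mol above the complex of the two partners; C8-C2 measures 2.54 Å (bond order 0.06), S7-N6 measures 2.90 Å (0.06).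

Where does the transition state lie? 41% of the stretch of the path in which the bonds change lies before the transition state. How high is it? This step faces a barrier that comes to 15.0 kcal/mol above the complex of the two partners, in electronic energy at B3LYP-D3(BJ)/def2-SVP in the gas phase. The calculation also gives a barrier that comes to 18.9 kcal/mol above the complex of the two partners, in electronic energy at ωB97M-V/def2-TZVP//B3LYP-D3(BJ)/def2-SVP in the gas phase.

Is that transition state early or late? At the transition state the two forming bonds stand, on average, at 34% of their change in bond order; under 40% counts as early and over 60% as late, so it is early; the per cent of the stretch measures something else, the place on the way. Along the path the bonds change in one stage.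

I return to C8-C2 and S7-N6 on the far side of the transition state. Once 51% of the stretch of the path in which the bonds change lies behind, the electronic energy at B3LYP-D3(BJ)/def2-SVP in the gas phase has come to 13.0 kcal/mol above the complex of the two partners; C8-C2 measures 1.94 Å (bond order 0.57), S7-N6 measures 2.49 Å (0.44). The point at 51% of that stretch is not the path's end: its energy stands 37.9 kcal/mol above the minimum at the product end of the path. The step has a reaction energy of -24.9 kcal/mol between the minima at the two ends of the path, in electronic energy at B3LYP-D3(BJ)/def2-SVP in the gas phase. B3LYP-D3(BJ)/def2-SVP puts this step's reaction energy too high: on the same geometries ωB97M-V/def2-TZVP gives -35.3 kcal/mol.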